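We start with what sits on the reacting atoms in `F[C:6](=[CH2:2])[CH:8]=[O:1].C/[CH:7]=[CH:3]/Sc1ccccc1>>C[C@H:7]1[CH2:2][C:6](F)=[CH:8][O:1][C@@H:3]1Sc1ccccc1`. C2 is a methylene end joined to C6, which carries the fluorine, and C6 is joined to C8, the aldehyde carbon, whose oxygen is O1. On the other molecule C7 carries a methyl group and C3 carries the phenylthio group. Two bonds form, C2-C7 and O1-C3, and a ring of six atoms closes. C6-C8 rises to a double bond, and C2-C6, C8-O1 and C7-C3 each drop to a single bond. As drawn, from left to right, this step is a hetero-Diels-Alder reaction of a heterodiene with an alkene. The donor group on the alkene sits under the heterodiene's two inner atoms, and the group on the alkene's other carbon points away from them.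

What should we write down for this pair? The forecaster reasoned that the aldehyde group and the fluorine made the heterodiene electron-poor. The forecaster reasoned that the sulfur lone pair pushed electron density onto C7, which would attack C2. From such a pairing one would expect a barrier lower than that of unactivated partners. The forecaster reasoned that two pi bonds turned into two sigma bonds, and it expected a clear release of energy.

Now we need a convention on the board: the level is ωB97M-V/def2-TZVP//B3LYP-D3(BJ)/def2-SVP in the gas phase, the energies are given in electronic energy and a barrier is counted from the separated molecules, unless something else is named. The calculation places the saddle point at a barrier that comes to 20.2 kcal/mol in electronic energy above the separated molecules at ωB97M-V/def2-TZVP//B3LYP-D3(BJ)/def2-SVP in the gas phase. The blind forecast of 18.0 kcal/mol for the barrier in electronic energy above the separated molecules at ωB97M-V/def2-TZVP//B3LYP-D3(BJ)/def2-SVP in the gas phase proved 2.2 kcal/mol too low.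

Let us walk through the kinds of energy for this same saddle point. With the zero-point term included, we write a barrier that comes to 22.1 kcal/mol in electronic energy with zero-point energy above the separated molecules at ωB97M-V/def2-TZVP//B3LYP-D3(BJ)/def2-SVP in the gas phase. Enthalpy brings us to a barrier that comes to 21.3 kcal/mol in enthalpy above the separated molecules at ωB97M-V/def2-TZVP//B3LYP-D3(BJ)/def2-SVP in the gas phase. Free energy takes us to a barrier that comes to 35.9 kcal/mol in free energy (harmonic, 1 atm) above the separated molecules at ωB97M-V/def2-TZVP//B3LYP-D3(BJ)/def2-SVP in the gas phase. Handling the low modes by Grimme's treatment, we have a barrier that comes to 36.4 kcal/mol in free energy (low modes after Grimme, 1 atm) above the separated molecules at ωB97M-V/def2-TZVP//B3LYP-D3(BJ)/def2-SVP in the gas phase. A standard state is the reference at which a free energy is counted: for molecules dissolved in a liquid, that reference is a fixed molar concentration of each species, in place of a fixed gas pressure. On the molar reference, the harmonic treatment gives a barrier that comes to 34.0 kcal/mol in free energy (harmonic, 1 M) above the separated molecules at ωB97M-V/def2-TZVP//B3LYP-D3(BJ)/def2-SVP in the gas phase. Grimme's treatment on that reference gives a barrier that comes to 34.5 kcal/mol in free energy (low modes after Grimme, 1 M) above the separated molecules at ωB97M-V/def2-TZVP//B3LYP-D3(BJ)/def2-SVP in the gas phase.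

As for the level of theory, level after level on the same structures (the saddle point and the minima on both sides, from B3LYP-D3(BJ)/def2-SVP), the barrier in electronic energy above the separated molecules in the gas phase reads 10.8 kcal/mol at B3LYP-D3(BJ)/def2-SVP, 12.0 kcal/mol at B3LYP-D3(BJ)/6-31G(d), 8.8 kcal/mol at PBE0-D3(BJ)/def2-SVP, 20.1 kcal/mol at ωB97X-D/def2-TZVP and 20.2 kcal/mol at ωB97M-V/def2-TZVP. Taking these one at a time, from B3LYP-D3(BJ)/def2-SVP to B3LYP-D3(BJ)/6-31G(d)//B3LYP-D3(BJ)/def2-SVP the barrier, counted from the separated molecules, rises by 1.2 kcal/mol; both barriers are in electronic energy in the gas phase. Next, from B3LYP-D3(BJ)/def2-SVP to PBE0-D3(BJ)/def2-SVP//B3LYP-D3(BJ)/def2-SVP the barrier, counted from the separated molecules, falls by 2.0 kcal/mol; both barriers are in electronic energy in the gas phase. Lastly, from B3LYP-D3(BJ)/def2-SVP to ωB97X-D/def2-TZVP//B3LYP-D3(BJ)/def2-SVP the barrier, counted from the separated molecules, rises by 9.3 kcal/mol; both barriers are in electronic energy in the gas phase.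

Where does the step lead? The path ends with a reaction energy of -22.4 kcal/mol in electronic energy between the minima at the two ends of the path at ωB97M-V/def2-TZVP//B3LYP-D3(BJ)/def2-SVP in the gas phase. The geometry's own level has a reaction energy of -19.8 kcal/mol in electronic energy between the minima at the two ends of the path at B3LYP-D3(BJ)/def2-SVP in the gas phase. The two sides also show a reaction energy of -30.0 kcal/mol in electronic energy between the separate, relaxed molecules of the two sides at ωB97M-V/def2-TZVP//B3LYP-D3(BJ)/def2-SVP in the gas phase. The blind forecast of -26.0 kcal/mol for the reaction energy in electronic energy between the separate, relaxed molecules of the two sides at ωB97M-V/def2-TZVP//B3LYP-D3(BJ)/def2-SVP in the gas phase proved 4.0 kcal/mol too high.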